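Which bonds have to be made and broken in this step, `c1cc([CH:2]=[CH2:10])cs1.CC(C)[C:7](=[O:5])[O:8][OH:4]>>c1cc([C@H:2]2[CH2:10][O:4]2)cs1.CC(C)[C:7]([OH:5])=[O:8]`?

As drawn, from left to right, this step is an epoxidation of an alkene by a peracid (the Prilezhaev reaction).

Three bonds form: C10-O4, C2-O4 and H4-O5. Two break: O4-H4 and O4-O8. Now take the molecules, starting on the left. The alkene is a thiophene with a vinyl group, and its ring has five members, four carbons and one sulfur. In the vinyl group, C2 is bonded to a ring carbon and carries one hydrogen, while C10 is a methylene end. The other reactant is a peracid: C7 carries an isopropyl group, a double bond to O5 and a single bond to O8, and O8 is joined to O4, which bears H4.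

On the right, one product is an epoxide, a three-membered ring of two carbons and one oxygen. O4 bridges C2 and C10 in this ring, and C10-C2 drops to a single bond. C2 now bears the thiophene ring, one hydrogen and O4, and it is drawn as a stereocentre of one configuration. The other product is isobutyric acid. H4 passes from O4 to O5, C7-O5 drops to a single bond, and O8-C7 rises to a double bond.

The comparison is of electronic energies in the gas phase; a reaction energy is the difference between the separate, relaxed molecules of the two sides; the geometries come from B3LYP-D3(BJ)/def2-SVP and stay the same at both levels.

This step's reaction energy reads -44.7 kcal/mol at B3LYP-D3(BJ)/def2-SVP and -41.8 kcal/mol at B3LYP-D3(BJ)/def2-TZVP; that is a shift of +2.9 kcal/mol.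

Within the class, over 503 counted steps, the same change of level shifts the reaction energy by +2.8 kcal/mol in the median, by +2.3 kcal/mol to +3.4 kcal/mol in eight of ten; among those counted, this step lies inside that span.

On a further step of the class, the class's rule gives that step's reaction energy at B3LYP-D3(BJ)/def2-TZVP as the one at B3LYP-D3(BJ)/def2-SVP plus 2.8 kcal/mol, with a margin of 0.6 kcal/mol (how far that span reaches from its median); it is the shift's spread that the margin measures: how near either level comes to the true value is another matter.

This step by the rule: -44.7 kcal/mol plus 2.8 kcal/mol comes to -41.9 kcal/mol; at B3LYP-D3(BJ)/def2-TZVP the calculation gives -41.8 kcal/mol; the difference, 0.1 kcal/mol, is inside the margin.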